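Look at what is drawn before you think about any energy. Here is the first molecule: `CO/[CH:2]=[CH:4]/[CH:6]=[CH2:7]`. A methoxy group sits on C2 at one end of the diene, and C7 at the other end is a bare methylene end. C4 and C6 between them carry only hydrogen. Now the second molecule: `O=[N+]([O-])[C:9]#[C:3]C(F)(F)F`. Its triple bond joins C9 to C3, with a nitro group on C9 and a trifluoromethyl group on C3. Both carbons of that triple bond carry a group, and the two groups differ.

What is the fork? Each end of the diene must find a carbon of the triple bond, and there are two ways to pair them. On the meta path, `CO/[CH:2]=[CH:4]/[CH:6]=[CH2:7].O=[N+]([O-])[C:9]#[C:3]C(F)(F)F>>CO[C@H:2]1[CH:4]=[CH:6][CH2:7][C:9]([N+](=O)[O-])=[C:3]1C(F)(F)F`, the new bonds are C7-C9 and C2-C3. On the ortho path, `CO/[CH:2]=[CH:4]/[CH:6]=[CH2:7].O=[N+]([O-])[C:9]#[C:3]C(F)(F)F>>CO[C@@H:2]1[CH:4]=[CH:6][CH2:7][C:3](C(F)(F)F)=[C:9]1[N+](=O)[O-]`, the new bonds are C7-C3 and C2-C9. Two bonds form on each path. Inside the diene, C6-C4 rises to a double bond. C7-C6 drops to a single bond, and C4-C2 drops to a single bond. In the second molecule, the triple bond C9-C3 drops to a double bond. Either way the product holds a ring of six carbons with the methoxy group on C2. The two products differ in the neighbour of C2: C3 with its trifluoromethyl group on the meta path, C9 with its nitro group on the ortho path.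

What might one expect from the structures alone? The forecaster reasoned that the methoxy group on C2 would push electron density to C7. It reasoned that the nitro group would place the largest coefficient of the empty orbital on C3. The forecaster thought that the trifluoromethyl group would act only inductively. The best orbital match should then be C7 with C3 and C2 with C9. Positive character should gather at C2 near the methoxy group, and negative character should gather at C9 next to the nitro group. The forecaster argued that the meta path would put these charges on the wrong atoms. It argued that on the meta path two substituted ends would meet at C2-C3. The forecaster expected that the ortho path would have the lower barrier, and it expected a clear gap between the two.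

Unless the sentence names something else, read every energy as electronic energy at ωB97M-V/def2-TZVP on geometries from B3LYP-D3(BJ)/def2-SVP in the gas phase and every barrier as measured from the separated molecules. On the order of the two barriers, the blind forecast that the ortho path would have the lower barrier holds: the barrier in electronic energy above the separated molecules at ωB97M-V/def2-TZVP//B3LYP-D3(BJ)/def2-SVP in the gas phase on the ortho path, 4.8 kcal/mol, is lower than that on the meta path, 6.7 kcal/mol. The blind forecast of 3.5 kcal/mol for the gap by which the ortho path would lie below the other, both barriers taken in electronic energy above the separated molecules at ωB97M-V/def2-TZVP//B3LYP-D3(BJ)/def2-SVP in the gas phase, came out 1.6 kcal/mol too large, which counts as a hit.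

In the calculation, the barrier in electronic energy above the separated molecules at ωB97M-V/def2-TZVP//B3LYP-D3(BJ)/def2-SVP in the gas phase of the meta path lies 1.9 kcal/mol above that of the ortho path. The ortho path is favoured over the meta path, of the paths computed.

Where do the two transition states differ? At each of them the reacting atoms form a ring of six atoms. A word on the terms comes in here: bond orders are Wiberg bond orders in the IAO basis and charges are IAO charges, at B3LYP-D3(BJ)/def2-SVP. Start with the position on the path: the transition state is early in both paths. Now take the two forming bonds at each saddle point. C7-C9 at the meta transition state, 2.25 Å, is shorter than C2-C3, 2.63 Å. On the other path, C7-C3 at the ortho transition state, 2.24 Å, is shorter than C2-C9, 2.72 Å, and at the ortho transition state, C7-C3 is further along than C2-C9.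

What about the carbons of the former triple bond? Here you read 0.03 e on C9 at the meta transition state and -0.13 e on C3. Beside them stand -0.07 e on C3 at the ortho transition state and 0.00 e on C9. At the ends of the diene, the two paths are about the same in the charge on C7 and the charge on C2, all at the transition state.

What of the products? The reaction energy in electronic energy between the separate, relaxed molecules of the two sides at ωB97M-V/def2-TZVP//B3LYP-D3(BJ)/def2-SVP in the gas phase on the ortho path, -81.4 kcal/mol, and that on the meta path, -80.6 kcal/mol, are about the same. One more pair of barriers remains: the barrier in electronic energy above the separated molecules at B3LYP-D3(BJ)/def2-SVP in the gas phase on the ortho path, -2.1 kcal/mol, is lower than that on the meta path, 0.4 kcal/mol.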